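How high is the barrier in this conformational step? The case is a single substituted molecule: `O=S(=O)(C1CC1)NC(=O)c1cc(c(O[CH2:3][C:4]2([CH2:7]C)[CH2:10][CH2:8][C:9]([F:6])([F:1])[CH2:5][CH2:2]2)cc1F)C1CC1`. C4 carries an ethyl group through C7 and, through C3, an oxygen-linked arm ending in a fluorinated benzene ring with a cyclopropyl group and an acyl sulfonamide bearing another cyclopropyl; C9, across the ring, carries F1 and F6. The step is a cyclohexane ring moving out of its chair. The moving part is the ring itself, C4-C10-C8-C9-C5-C2. The chair is the one in which C7 on C4 is axial, C3 on C4 is equatorial, F6 on C9 is axial and F1 on C9 is equatorial. Whether this chair is the lower of the two was not computed. The geometries and energies rest on OrbMol v2, a neural network potential. A forecast came first, drawn from the structure and the motion alone.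

The forecaster began from the unsubstituted ring, which must pass through a half-chair-like region into a flexible form, and took its barrier and endpoint as the yardstick. At C9 it judged the fluorines too small to add much crowding, and it reasoned that the widened angle between ring bonds there would make that end of the ring a little easier to flatten. It expected polar interactions between the carbon–fluorine bonds and neighbouring ring bonds to change only modestly. At C4 it saw ethyl C7 pressed against hydrogens on C5 and C8, and perhaps against F6 (the last a mistake, since F6 lies on the opposite face of the ring), and it judged that leaving the chair would relieve part of that crowding as the ethyl swung outward. The aryloxymethyl arm at C3 stayed pointed away, so it treated the aromatic ring, amide and cyclopropyl groups as spectators offering little stabilisation. It therefore predicted that both barrier and endpoint would lie a little below those of the unsubstituted ring.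

The two minima are a chair and a boat-like form. The ring's puckering amplitude is 0.55 Å in the chair, 0.57 Å at the top and 0.73 Å in the boat-like form. The scale is gas-phase electronic energy, from the starting minimum. The calculation finds a barrier of 9.8 kcal/mol. One initial conformer underlies the barrier. The end lies 5.8 kcal/mol above the start. The end form then faces a return barrier of 4.0 kcal/mol. The potential mimics ωB97M-V in def2-TZVPD. The guess of 9.8 kcal/mol for the barrier met the computed value. For the end minus the start the forecast came to 4.6 kcal/mol, 1.2 kcal/mol too low. The opposite chair lies beyond this step and was not calculated.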